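The hydrogen member is drawn as `C[SiH:5](C)[CH2:4][C:7](c1ccccc1)=[O:6]>>C[SiH:5](C)[O:6][C:7](c1ccccc1)=[CH2:4]`, and the formyl member as `C[SiH:5](C)[CH2:4][C:7](c1ccc(C=O)cc1)=[O:6]>>C[SiH:5](C)[O:6][C:7](c1ccc(C=O)cc1)=[CH2:4]`. As drawn, from left to right, either reaction is a 1,3-shift of a silyl group from carbon to oxygen.

One group separates the two structures: the ring carbon para to the one bonded to C7 carries a hydrogen atom in the hydrogen member and a formyl group in the formyl member. That position is neither a reacting atom nor an atom next to one; the benzene ring stands between it and C7. Each reactant is an aryl ketone. C7 is the carbonyl carbon, double-bonded to O6 and bonded to the ring and to the methylene carbon C4. C4 also carries the silicon atom Si5, which bears two methyl groups and one hydrogen atom. The formyl member's reactant therefore holds two carbonyl groups, the ketone at C7 and the aldehyde on the ring. In both members, Si5-O6 forms and Si5-C4 breaks, while C4-C7 rises to a double bond and C7-O6 drops to a single bond. Each product is a silyl enol ether: C4 is a terminal methylene carbon double-bonded to C7, and O6 links C7 to Si5. C7 remains bonded to the ring, and the formyl member's product retains its aldehyde at the para position.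

Electronic energy and the gas phase hold for every barrier here; either member's barrier starts from the reactant at its lowest located minimum; at 1.0 kcal/mol or less a gap counts as too close to call; each structure is the one optimised at B3LYP-D3(BJ)/def2-SVP, whatever the level of its energy. At B3LYP-D3(BJ)/def2-SVP one finds a barrier of 31.9 kcal/mol for the hydrogen member and of 33.0 kcal/mol for the formyl member; the hydrogen member's is the lower by 1.1 kcal/mol. At B3LYP-D3(BJ)/def2-TZVP the barrier is 30.1 kcal/mol for the hydrogen member and 31.6 kcal/mol for the formyl member; the hydrogen member's is the lower by 1.5 kcal/mol. Going from B3LYP-D3(BJ)/def2-SVP to B3LYP-D3(BJ)/def2-TZVP, the barrier of the hydrogen member moves by -1.8 kcal/mol, that of the formyl member by -1.4 kcal/mol; the gap between the two, counted as the formyl member's barrier less the hydrogen member's, changes from +1.1 kcal/mol to +1.5 kcal/mol, by 0.4 kcal/mol. Taking the counted pairs of the class together, 196 pairs of 185 reactions, by size, the median move is 1.6 kcal/mol for a barrier and 0.4 kcal/mol for a gap, and eight gaps of ten move by 0.7 kcal/mol or less; among the 127 pairs with a called gap at B3LYP-D3(BJ)/def2-SVP the order is the same at B3LYP-D3(BJ)/def2-TZVP for 115, the other way round for none and too close to call for 12; this pair is one of those counted. For a further pair of this class, the estimate of the gap at B3LYP-D3(BJ)/def2-TZVP is the gap at B3LYP-D3(BJ)/def2-SVP, to within 0.7 kcal/mol in eight cases of ten; a single barrier is another matter: its median move, 1.6 kcal/mol, is at least twice the gap's, 0.4 kcal/mol; none of these numbers says how accurate either level is. This pair's gap moves by 0.4 kcal/mol, within the 0.7 kcal/mol that eight of ten keep; the hydrogen member has the lower barrier at B3LYP-D3(BJ)/def2-SVP and at B3LYP-D3(BJ)/def2-TZVP alike: the order holds.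

How often such an estimate holds was counted on some computed cases of the class; for further cases it may hold less often.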